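The question is how far the barrier of the step `[H]/N=[C:8](\[O:9][C:7]#N)[O:2]C>>C[O:2][C:7]#N.N=[C:8]=[O:9]` differs from one level of theory to another.

In the reactant, C8 carries three heteroatoms: a doubly bonded nitrogen with its hydrogen, the oxygen O2 with a methyl group, and the oxygen O9 with the cyano group, whose carbon is C7. O2 and O9 are therefore joined to the same carbon, and C7 is joined to O9 alone. On the product side O2 bears C7, with the methyl group still in place, and C8 remains with O9 and the nitrogen. So the cyano group passes from O9 to O2, and the methoxy oxygen leaves C8. Read as bond changes, O2-C7 forms, O9-C7 breaks, C8-O2 breaks, and C8-O9 rises to a double bond. At the saddle point O2, C7, O9 and C8 form a ring of four atoms.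

The saddle point and the minima on both sides were optimised at B3LYP-D3(BJ)/def2-SVP in the gas phase. B3LYP/def2-SVP and ωB97M-V/def2-TZVP are single points on those geometries. How large is the shift of the barrier at each single-point level? What height does each level then assign to the barrier? And what reaction energy goes with each of them?

What follows is electronic energy at B3LYP-D3(BJ)/def2-SVP in the gas phase wherever nothing else is named, with each barrier counted from the minimum at the reactant end of the path.

The shifts come ahead of the heights. The dispersion term is what separates the level of the geometries from the single point with the same basis set. At B3LYP-D3(BJ)/def2-SVP, in electronic energy, the D3(BJ) dispersion term moves the barrier, counted from the minimum at the reactant end of the path, by 0.7 kcal/mol, which counts as about the same. The other single point changes the method and the basis set in one move. Going from B3LYP-D3(BJ)/def2-SVP to ωB97M-V/def2-TZVP//B3LYP-D3(BJ)/def2-SVP, in electronic energy in the gas phase, moves the barrier, counted from the minimum at the reactant end of the path, by 0.5 kcal/mol, which counts as about the same.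

With the shifts in hand, the heights of the barrier remain. On the geometries optimised at B3LYP-D3(BJ)/def2-SVP, the saddle point's and those of the minima on both sides, the barrier in electronic energy above the minimum at the reactant end of the path in the gas phase comes to 58.3 kcal/mol at B3LYP-D3(BJ)/def2-SVP, 59.0 kcal/mol at B3LYP/def2-SVP and 57.8 kcal/mol at ωB97M-V/def2-TZVP.

The reaction energy of the step is the remaining question. The calculation gives a reaction energy of -4.7 kcal/mol in electronic energy between the minima at the two ends of the path at B3LYP-D3(BJ)/def2-SVP in the gas phase. Beside it stands a reaction energy of -5.7 kcal/mol in electronic energy between the minima at the two ends of the path at B3LYP/def2-SVP//B3LYP-D3(BJ)/def2-SVP in the gas phase. The third value is a reaction energy of -5.2 kcal/mol in electronic energy between the minima at the two ends of the path at ωB97M-V/def2-TZVP//B3LYP-D3(BJ)/def2-SVP in the gas phase.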